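`C=C/[CH:3]=[N+:6](\C)[CH2-:5].CS[C:8]#[CH:1]`

Read from the drawing, the reacting atoms carry a vinyl group on C3, a methyl group on N6, two hydrogens on C5, a methylthio group on C8 and a single hydrogen on C1: `C=C/[CH:3]=[N+:6](\C)[CH2-:5].CS[C:8]#[CH:1]>>C=C[C@H:3]1[N:6](C)[CH2:5][C:8](SC)=[CH:1]1`. As drawn, from left to right, this step is a 1,3-dipolar cycloaddition of an azomethine ylide to an alkyne. The ylide `C=C/[CH:3]=[N+:6](/[CH2-:5])C` has C3, N6 and C5 in a chain, with a formal positive charge on N6 and a formal negative charge on C5; C3 is doubly bonded to N6, and the vinyl group places a carbon-carbon double bond next to C3. The alkyne `[CH:1]#[C:8]SC` has its triple bond between C1 and C8, with sulfur attached directly at C8 and C1 at the chain end. On the product side stands `C=C[C@@H:3]1[CH:1]=[C:8](SC)[CH2:5][N:6]1C`, one neutral molecule with a five-membered ring of N6, C3, C1, C8 and C5. C3-C1 forms between the vinyl-bearing carbon of the ylide and the hydrogen-bearing end of the alkyne. C5-C8 forms between the methylene end and the sulfur-bearing carbon. C3-N6 drops to a single bond. The triple bond between C1 and C8 is gone, with a double bond between the same atoms in its place. C3 now bears four different groups, namely hydrogen, vinyl, N6 and C1, and the product is drawn as one configuration at this centre. Only the level of the energy changes: the geometries are those of B3LYP-D3(BJ)/def2-SVP; the comparison is of electronic energies in the gas phase; a reaction energy is the difference between the separate, relaxed molecules of the two sides. From B3LYP-D3(BJ)/def2-SVP to ωB97M-V/def2-TZVP this step's reaction energy goes from -80.3 kcal/mol to -85.9 kcal/mol, a shift of -5.6 kcal/mol. Over 482 counted steps of this class, the same change of level shifts the reaction energy by -3.8 kcal/mol in the median, by -5.5 kcal/mol to -1.4 kcal/mol in eight of ten; this step, one of those counted, lies under that span. For a further step of this class, its reaction energy at B3LYP-D3(BJ)/def2-SVP less 3.8 kcal/mol stands for the one at ωB97M-V/def2-TZVP, allowing 2.4 kcal/mol, that span's farthest reach from its median; the margin tells how well the one level can stand in for the other in this class, not how accurate either is. On this step: -80.3 kcal/mol less 3.8 kcal/mol gives -84.1 kcal/mol; the value computed at ωB97M-V/def2-TZVP is -85.9 kcal/mol; 1.8 kcal/mol apart, inside the margin; a step beyond the span's end nearer the median can still lie inside the margin, which is the span's longer side.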